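In `Br[c:7]1[cH:2][cH:6]o[cH:5]1.c1csc([CH:4]=[O:3])c1>>Br[C:7]1=[CH:2][C@@H:6]2O[C@H:5]1[C@@H:4](c1cccs1)[O:3]2`, the bonds to be made are C5-C4 and C6-O3, and no bond breaks; four other bonds change order. As drawn, from left to right, this step is a hetero-Diels-Alder reaction of a diene with a heterodienophile.

What is each molecule? The diene `Br[c:7]1[cH:2][cH:6]o[cH:5]1` is a furan, a five-membered ring of one oxygen with C5, C7, C2 and C6. C5 and C6 are the two ring carbons joined to that oxygen, and each bears a hydrogen. C7 stands between C5 and C2 and bears bromine, while C2 bears a hydrogen. The heterodienophile `[O:3]=[CH:4]c1cccs1` is an aldehyde: C4 bears a hydrogen, is double-bonded to O3 and is joined to a carbon of a thiophene ring, the carbon next to that ring's sulfur.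

Which end meets which? The ends of the diene are C5 and C6. C5, the end joined to the bromine-bearing C7, meets the aldehyde carbon C4 in the new bond C5-C4. C6, the end joined to C2, meets the aldehyde oxygen O3 in the new bond C6-O3.

What becomes of the other bonds? C7-C2 rises to a double bond. C5-C7 drops to a single bond, and so does C2-C6. C4-O3 drops to a single bond.

What is new in the product? `Br[C:7]1=[CH:2][C@@H:6]2O[C@H:5]1[C@@H:4](c1cccs1)[O:3]2` has a new six-membered ring of C5, C4, O3, C6, C2 and C7, bridged across C5 and C6 by the furan oxygen. C5 and C6 each keep their hydrogen, C4 keeps its hydrogen and the thiophene ring, and O3 links C4 to C6. Bromine stays on C7.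

On geometries from B3LYP-D3(BJ)/def2-SVP throughout: electronic energies in the gas phase, with barriers from the separated molecules. This step's numbers are for its exo transition state, which lies above the endo one. From B3LYP/def2-SVP to B3LYP-D3(BJ)/def2-SVP this step's barrier goes from 33.2 kcal/mol to 25.7 kcal/mol: by -7.5 kcal/mol. The class's own record, 638 steps computed alike: a median move of -7.2 kcal/mol, eight of ten from -8.9 kcal/mol to -6.0 kcal/mol: this step lies inside that span. For a next step of this class computed alike: add the class's median to the barrier at B3LYP/def2-SVP and allow for 1.7 kcal/mol: so near the sum came to the barrier at B3LYP-D3(BJ)/def2-SVP in eight of ten or more of these steps. For this step the sum is 26.0 kcal/mol and the barrier at B3LYP-D3(BJ)/def2-SVP 25.7 kcal/mol: 0.3 kcal/mol apart, within the allowance.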